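I start with what the drawing gives me. One molecule is `CC/[CH:8]=[N+:5](/C)[O-:7]`. It is a nitrone: C8 carries an ethyl group and a hydrogen, N5 carries a methyl group and the formal positive charge, and O7 carries the formal negative charge. The other molecule is `c1coc(C[C:4]#[CH:1])n1`. It is a terminal alkyne. C1 carries one hydrogen. C4 carries a methylene group, and that methylene group links to the oxazole ring. The two ends of the nitrone differ, and the two ends of the triple bond differ. I see two ways to pair them.

In one pairing, C8 goes to the substituted alkyne carbon, C4, and O7 goes to C1. This is the substituted carbon at carbon path: `CC/[CH:8]=[N+:5](/C)[O-:7].c1coc(C[C:4]#[CH:1])n1>>CC[C@@H:8]1[N:5](C)[O:7][CH:1]=[C:4]1Cc1ncco1`. Here C8-C4 forms and O7-C1 forms. The other pairing swaps the alkyne ends. This is the substituted carbon at oxygen path: `CC/[CH:8]=[N+:5](/C)[O-:7].c1coc(C[C:4]#[CH:1])n1>>CC[C@@H:8]1[N:5](C)[O:7][C:4](Cc2ncco2)=[CH:1]1`. Here C8-C1 forms and O7-C4 forms. Each product holds a five-membered ring. On either path C8-N5 drops to a single bond, and the triple bond becomes a double bond. In the product of the substituted carbon at carbon path, C4 is bonded to C8. In the product of the substituted carbon at oxygen path, C4 is bonded to O7.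

Now the expectation from the structures alone. The forecaster reasoned that the methylene group would keep the oxazole ring out of conjugation with the triple bond. It judged that the alkyne would behave as a simple alkyl-substituted one. The forecaster thought that the ethyl group on C8 would come too near the methylene group if C8 bonded to C4. The forecaster mistakenly argued that the filled orbital of the nitrone would be concentrated on carbon, though a nitrone's highest filled orbital is largest on oxygen. It reasoned that the empty orbital of the alkyne would have its larger lobe on C1. Both lines of thought should pair C8 with C1 and O7 with C4. The forecaster expected that the substituted carbon at oxygen path would have the lower barrier.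

Unless something else is named, barriers are counted from the separated molecules and given in electronic energy, in the gas phase, at ωB97M-V/def2-TZVP//B3LYP-D3(BJ)/def2-SVP. As to the barriers, the blind forecast that the substituted carbon at oxygen path would have the lower barrier does not hold: the barrier in electronic energy above the separated molecules at ωB97M-V/def2-TZVP//B3LYP-D3(BJ)/def2-SVP in the gas phase on the substituted carbon at carbon path, 12.9 kcal/mol, and that on the substituted carbon at oxygen path, 12.2 kcal/mol, are about the same.

Next I follow each path to its transition state. I want to know how far the new bonds have come. Bond orders are Wiberg bond orders in the IAO basis and charges are IAO charges, at B3LYP-D3(BJ)/def2-SVP. I take the substituted carbon at carbon path. C8-C4 has made 34% of its change in bond order at the transition state of the substituted carbon at carbon path, and O7-C1 has made 30% of its change in bond order. Now I ask the same of the other path. C8-C1 has made 33% of its change in bond order at the transition state of the substituted carbon at oxygen path, and O7-C4 has made 27% of its change in bond order. I place both saddle points on the path. The transition state is early in both paths.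

Now I set the two barriers side by side. The barrier in electronic energy above the separated molecules at ωB97M-V/def2-TZVP//B3LYP-D3(BJ)/def2-SVP in the gas phase of the substituted carbon at oxygen path and that of the substituted carbon at carbon path lie 0.7 kcal/mol apart, which counts as about the same. I record the verdict on the pair and move on. The substituted carbon at oxygen path and the substituted carbon at carbon path lie too close to name a winner.

What do the two transition states look like in charge? I begin with the nitrone carbon. The charge on C8 at the transition state of the substituted carbon at carbon path, -0.03 e, and that at the transition state of the substituted carbon at oxygen path, -0.02 e, are about the same. I go on to the nitrone oxygen. The charge on O7 at the transition state of the substituted carbon at oxygen path, -0.46 e, is more negative than that at the transition state of the substituted carbon at carbon path, -0.43 e. The alkyne carbons come next. The substituted carbon at carbon path shows a charge of -0.10 e on C4 at the transition state of the substituted carbon at carbon path beside a charge of -0.16 e on C1. The substituted carbon at oxygen path shows a charge of -0.28 e on C1 at the transition state of the substituted carbon at oxygen path beside a charge of 0.02 e on C4.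

I check the barriers once more at the level of the geometries. The barrier in electronic energy above the separated molecules at B3LYP-D3(BJ)/def2-SVP in the gas phase on the substituted carbon at carbon path, 7.5 kcal/mol, and that on the substituted carbon at oxygen path, 7.6 kcal/mol, are about the same.

Last, I look at the two products. The reaction energy in electronic energy between the separate, relaxed molecules of the two sides at ωB97M-V/def2-TZVP//B3LYP-D3(BJ)/def2-SVP in the gas phase on the substituted carbon at carbon path, -49.9 kcal/mol, is higher than that on the substituted carbon at oxygen path, -52.2 kcal/mol.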